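Let us start with what sits around the reacting atoms in `Br[C:6]1=[CH:3]CCC1`: bromine is on C6, C6 is double-bonded to C3, C3 carries one hydrogen, and both carbons lie in a five-membered ring. In `CC(C)[C:1](=[O:4])[O:5][OH:10]` the isopropyl group stands on C1, C1 is double-bonded to O4 and joined to O5, O5 is bonded to O10, and H10 sits on O10. Written out on the board, the whole step is `Br[C:6]1=[CH:3]CCC1.CC(C)[C:1](=[O:4])[O:5][OH:10]>>Br[C@:6]12CCC[C@H:3]1[O:10]2.CC(C)[C:1]([OH:4])=[O:5]`.

As drawn, from left to right, this step is an epoxidation of an alkene by a peracid (the Prilezhaev reaction).

Three bonds form, C6-O10, C3-O10 and H10-O4, and two break, O10-H10 and O10-O5.

From these structures alone, what would one expect? The forecaster reasoned that the bromine on C6 should withdraw electrons and raise the barrier somewhat. The forecaster judged that an alkyl peracid of ordinary reactivity should work the other way, and it guessed a figure for the climb from the complex. The forecaster expected the oxygen-oxygen cleavage and the carbon-oxygen bonding to come in a first phase. It reasoned that H10 would shift only after O10-O5 had essentially broken, since the leaving fragment would then be basic enough to pull it across. The forecaster concluded that C3-O10 would change ahead of H10-O4, and it pictured a path in two stages through one transition state. The forecaster expected the transition state to sit at a central position, with partial oxygen-oxygen cleavage and partial carbon-oxygen bonding.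

Now we walk the path from the reactant end, and we fix our terms at the board: the level is B3LYP-D3(BJ)/def2-SVP in the gas phase, the energies are given in electronic energy and a barrier is counted from the complex of the two partners, unless something else is named. By bond order is meant the Wiberg bond order in the IAO basis, by charge the IAO charge.

We put our eye on C3-O10 and O10-O5: at 25% of the stretch of the path in which the bonds change, the electronic energy at B3LYP-D3(BJ)/def2-SVP in the gas phase is 17.8 kcal/mol above the complex of the two partners, with C6-O10 at 2.39 Å (bond order 0.15), C3-O10 at 2.00 Å (0.29), H10-O4 at 1.67 Å (0.13), O10-H10 at 1.00 Å (0.74), O10-O5 at 1.79 Å (0.58).

Where does the transition state lie? The transition state lies at 31% of the stretch of the path in which the bonds change. On how far the bonds have come there, the blind forecast that the transition state would be central does not hold: the several forming and breaking bonds have made 26% of their change in bond order at the transition state, on average: by that measure (under 40% early, over 60% late) it is early; where it lies on the way, in per cent of the stretch, is another measure.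

How high is the saddle point? We have a barrier that comes to 29.4 kcal/mol above the complex of the two partners, in electronic energy at ωB97M-V/def2-TZVP//B3LYP-D3(BJ)/def2-SVP in the gas phase. Beside it stands a barrier that comes to 18.3 kcal/mol above the complex of the two partners, in electronic energy at B3LYP-D3(BJ)/def2-SVP in the gas phase. The blind forecast of 17.0 kcal/mol for the barrier in electronic energy above the complex of the two partners at B3LYP-D3(BJ)/def2-SVP in the gas phase came out 1.3 kcal/mol too low, which counts as a hit.

In what order do the bonds change? The blind forecast that C3-O10 would change before H10-O4 along the path holds: along the path H10-O4 lags behind C3-O10. C3-O10 reaches half of its change at 35% of the stretch of the path in which the bonds change, and H10-O4 reaches half of its change at 78% of that stretch. For the two carbons, along the path C6-O10 lags behind C3-O10. At the migrating hydrogen, along the path H10-O4 and O10-H10 change together. The blind forecast that the path would run in two stages does not hold: along the path the bonds change in one stage.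

Now the bonds to watch are O10-H10 and H10-O4: at 76% of the stretch of the path in which the bonds change, the electronic energy at B3LYP-D3(BJ)/def2-SVP in the gas phase is 1.4 kcal/mol below the complex of the two partners, with C6-O10 at 1.95 Å (bond order 0.51), C3-O10 at 1.44 Å (0.89), H10-O4 at 1.39 Å (0.35), O10-H10 at 1.16 Å (0.50), O10-O5 at 2.30 Å (0.07). At 76% of that stretch the path is not yet at its end: the energy there lies 54.3 kcal/mol above the minimum at the product end of the path. We close the board on a reaction energy of -55.7 kcal/mol between the minima at the two ends of the path, in electronic energy at B3LYP-D3(BJ)/def2-SVP in the gas phase.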